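Three bonds are ours to follow in `O=[N+]([O-])c1ccc[c:8]([S@+:3]([CH2-:5])[CH2:7][CH3:9])c1>>O=[N+]([O-])c1ccc[c:8]([S:3][CH3:5])c1.[CH2:7]=[CH2:9]`: H9-C5, H9-C9 and C7-S3. H9-C5 forms, H9-C9 breaks and C7-S3 breaks. Let us read the left side of the board slowly. S3 carries a formal positive charge and holds three carbons: C8 of the ring with the nitro group, the methylene carbon C5 with its formal negative charge, and C7 of the ethyl group, whose other end is C9, the carbon that holds H9. On the right side, S3 keeps C5 and C8, C5 now ends a methyl group, and C7 and C9 leave as a molecule of their own, in which C9-C7 rises to a double bond. The step drawn here, read from left to right, is an alpha',beta elimination of a free sulfonium ylide over five centres, the ylide carbon taking the beta hydrogen, giving an alkene and a sulfide.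

The drawing gives us the atoms and leaves the questions open. How high is the saddle point between these two sides? From which point on the reactant side do we count it? And what becomes of the number when we take the energy at another level on the very same geometries?

We write the convention at the top of the board: the setting, unless another is named: electronic energy, ωB97M-V/def2-TZVP//B3LYP-D3(BJ)/def2-SVP, the gas phase, with a barrier measured from the reactant at its lowest located minimum. Our step faces a 20.9 kcal/mol barrier above the reactant at its lowest located minimum, in electronic energy at ωB97M-V/def2-TZVP//B3LYP-D3(BJ)/def2-SVP in the gas phase.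

Now the zero. The lowest minimum of the reactant is one starting point. The minimum at the reactant end of the path is a starting point of its own, and counted from there the same saddle point carries a 20.5 kcal/mol barrier above the minimum at the reactant end of the path, in electronic energy at ωB97M-V/def2-TZVP//B3LYP-D3(BJ)/def2-SVP in the gas phase.

Next we hold the structures still and change the method behind the energy. With the saddle point and the minima on both sides kept as optimised at B3LYP-D3(BJ)/def2-SVP, the barrier in electronic energy above the reactant at its lowest located minimum in the gas phase comes to 12.6 kcal/mol at B3LYP-D3(BJ)/def2-SVP, 17.4 kcal/mol at M06-2X/6-311+G(d,p), 17.3 kcal/mol at M06-2X/6-31G(d), 20.1 kcal/mol at M06-2X/def2-TZVP and 20.9 kcal/mol at ωB97M-V/def2-TZVP. Set against the level of the geometries, the shifts come one at a time. From B3LYP-D3(BJ)/def2-SVP to M06-2X/6-311+G(d,p)//B3LYP-D3(BJ)/def2-SVP the barrier, counted from the reactant at its lowest located minimum, rises by 4.8 kcal/mol; both barriers are in electronic energy in the gas phase. Next in line, from B3LYP-D3(BJ)/def2-SVP to M06-2X/6-31G(d)//B3LYP-D3(BJ)/def2-SVP the barrier, counted from the reactant at its lowest located minimum, rises by 4.7 kcal/mol; both barriers are in electronic energy in the gas phase. And for the third comparison, from B3LYP-D3(BJ)/def2-SVP to M06-2X/def2-TZVP//B3LYP-D3(BJ)/def2-SVP the barrier, counted from the reactant at its lowest located minimum, rises by 7.5 kcal/mol; both barriers are in electronic energy in the gas phase.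

Where does the step lead? It leads to `CSc1cccc([N+](=O)[O-])c1` and `C=C`. The step comes with a reaction energy that comes to -36.5 kcal/mol between the minima at the two ends of the path, in electronic energy at B3LYP-D3(BJ)/def2-SVP in the gas phase. It also comes with a reaction energy that comes to -31.5 kcal/mol between the minima at the two ends of the path, in electronic energy at ωB97M-V/def2-TZVP//B3LYP-D3(BJ)/def2-SVP in the gas phase.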